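Groups at the reacting atoms, read off `C[c:10]1[n:1][n:5][cH:9][n:3][n:4]1.c1ccc([C:6]#[CH:11])nc1>>C[C@:10]12[N:1]=[N:5][C@H:9]([N:3]=[N:4]1)[CH:11]=[C:6]2c1ccccn1`: C10 carries a methyl group, C9 a hydrogen, C11 a hydrogen, and C6 a pyridine ring, joined through the ring carbon next to the ring nitrogen.

The step drawn here, read from left to right, is a Diels-Alder reaction of an azine with an alkyne.

The azine is `C[c:10]1[n:1][n:5][cH:9][n:3][n:4]1`, a six-membered ring of two carbons and four nitrogens. C10 and C9 stand opposite each other in it: C10 lies between N1 and N4, C9 between N3 and N5, with N1 bonded to N5 and N3 bonded to N4. The alkyne is `[CH:11]#[C:6]c1ccccn1`, with C6 as its internal carbon and C11 as its terminal one. Two bonds form, C10-C6 and C9-C11: the methyl-bearing ring carbon pairs with the alkyne carbon that bears the pyridine ring, and the ring carbon with the hydrogen pairs with the terminal alkyne carbon. In the product, `C[C@:10]12[N:4]=[N:3][C@H:9]([CH:11]=[C:6]1c1ccccn1)[N:5]=[N:1]2`, C10 and C9 are the bridgeheads of a bicyclic skeleton with three two-atom bridges: N1-N5, N4-N3 and C6-C11. N1-N5 rises to a double bond, and N4-N3 rises to a double bond. C10-N1, C10-N4, N3-C9 and N5-C9 each drop to a single bond. C6-C11, a triple bond in the alkyne, is a double bond in the product.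

As its zero a barrier has the separated molecules; no structure was relaxed in a solvent model: each such model acts on the gas-phase geometries as they are; the barriers told here are electronic energies, all at B3LYP-D3(BJ)/def2-SVP.

For this step a barrier of 13.0 kcal/mol in a conductor-like polarizable continuum model of acetonitrile stands beside one of 14.8 kcal/mol in the SMD (solvation model based on density) continuum model of acetonitrile: the change of model shifts the barrier by +1.8 kcal/mol.

With 182 steps of this class counted, the same change of model shifts the barrier by +1.8 kcal/mol in the median, and by +1.3 kcal/mol to +2.3 kcal/mol in eight of ten; this step is one of the counted; it lies within that span.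

Where a further step of this class comes in, the class's rule gives that step's barrier in the SMD model of acetonitrile as the one in the conductor-like model of acetonitrile plus 1.8 kcal/mol, plus or minus 0.5 kcal/mol, the span's greatest distance from the median; no error of a continuum model is in that margin, only the spread of the shift.

Put to this step, the rule gives 13.0 kcal/mol plus 1.8 kcal/mol, or 14.8 kcal/mol: to the tenth the barrier computed in the SMD model of acetonitrile; without the 1.8 kcal/mol of the rule the gap is 1.8 kcal/mol.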